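`[NH2+:1]=[CH-:4].C=CN[CH:2]=[CH2:5]`

Two bonds have to be made, C2-C4 and C5-H1, and one has to be broken, N1-H1. The partners are `[NH2+:1]=[CH-:4]` and `C=CN[CH:2]=[CH2:5]`, and what they give is `[H]/[N:1]=[CH:4]/[CH:2](NC=C)[CH3:5]`. In the small partner, C4 carries a formal negative charge and N1, its neighbour, a formal positive charge and the hydrogen H1. In the divinylamine, C2 is the vinyl carbon bonded to nitrogen and C5 is the terminal methylene carbon next to it. As C4 attaches to C2, H1 leaves N1 and ends on C5, which becomes a methyl group. C2-C5 drops to a single bond. In the product as drawn, N1 and C4 are neutral and remain joined by a double bond, and the second vinyl group on the amine nitrogen is untouched.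

The saddle point of this step, and the minima on both sides of it, were optimised at B3LYP-D3(BJ)/def2-SVP in the gas phase; every other level enters as a single point on those same geometries. How high is the barrier at the level of the optimisation, and what does each of the other levels make of it? A convention comes before any energy: barriers are counted from the separated molecules; unless something else is named they are given in electronic energy, in the gas phase, at B3LYP-D3(BJ)/def2-SVP. For the addition with hydrogen transfer, the optimisation level itself yields a 6.8 kcal/mol barrier in electronic energy above the separated molecules at B3LYP-D3(BJ)/def2-SVP in the gas phase. Next in the sequence of names stands an 11.3 kcal/mol barrier in electronic energy above the separated molecules at B3LYP/def2-SVP//B3LYP-D3(BJ)/def2-SVP in the gas phase. The third level supplies a 13.3 kcal/mol barrier in electronic energy above the separated molecules at ωB97M-V/def2-TZVP//B3LYP-D3(BJ)/def2-SVP in the gas phase.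

By how much does each single-point value differ from that of the geometry's own level? For the first of the two, going from B3LYP-D3(BJ)/def2-SVP to B3LYP/def2-SVP//B3LYP-D3(BJ)/def2-SVP, in electronic energy in the gas phase, raises the barrier, counted from the separated molecules, by 4.5 kcal/mol. For the other, going from B3LYP-D3(BJ)/def2-SVP to ωB97M-V/def2-TZVP//B3LYP-D3(BJ)/def2-SVP, in electronic energy in the gas phase, raises the barrier, counted from the separated molecules, by 6.5 kcal/mol.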